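All four paths in this case begin from the same two molecules, the dipole `CC/[CH:9]=[N+:3](/C)[O-:4]` and the alkene `CS(=O)(=O)[C:5](C)=[CH2:2]`. The dipole carries a C9-N3 double bond, with a formal positive charge on N3 and a formal negative charge on O4, which is bonded to N3. The alkene carries a C2-C5 double bond: C2 is a methylene end, and C5 bears a methyl group and the methylsulfonyl group. What differs between the paths is how the two ends of the dipole meet the two ends of the alkene, and in what arrangement.

One connection is drawn as `CC/[CH:9]=[N+:3](/C)[O-:4].CS(=O)(=O)[C:5](C)=[CH2:2]>>CC[C@@H:9]1[N:3](C)[O:4][C@:5](C)(S(C)(=O)=O)[CH2:2]1`. Here C9 bonds to C2 and O4 bonds to C5, and the substituted carbon ends up at oxygen. The other connection is drawn as `CC/[CH:9]=[N+:3](/C)[O-:4].CS(=O)(=O)[C:5](C)=[CH2:2]>>CC[C@H:9]1[N:3](C)[O:4][CH2:2][C@:5]1(C)S(C)(=O)=O`. Here C9 bonds to C5 and O4 bonds to C2, and the substituted carbon ends up at carbon. Two bonds form on every path, a ring of five atoms results, and C9-N3 and C2-C5 each drop to a single bond.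

Each connection also comes in an exo and an endo form, named by the methylsulfonyl group, and the drawn products of such a pair differ in their configuration at C9. That gives four products: `CC[C@H]1C[C@@](C)(S(C)(=O)=O)ON1C`, `CC[C@H]1N(C)OC[C@]1(C)S(C)(=O)=O`, `CC[C@@H]1N(C)OC[C@]1(C)S(C)(=O)=O` and `CC[C@@H]1C[C@@](C)(S(C)(=O)=O)ON1C`. Two questions are open. How far have the new bonds come at each transition state? And what barrier does each of the four paths have?

How far a forming bond has come is read here from its bond order; the bond orders are of Wiberg's kind, in the IAO basis, at B3LYP-D3(BJ)/def2-SVP. Take the connection at oxygen. One saddle point shows C9-C2 at 2.12 Å and O4-C5 at 2.16 Å at the transition state of the exo substituted carbon at oxygen path, and the two forming bonds have made 39% of their change in bond order on average. Its endo partner shows C9-C2 at 2.08 Å and O4-C5 at 2.17 Å at the transition state of the endo substituted carbon at oxygen path, and the two forming bonds have made 39% of their change in bond order on average. The calculation also has a synchronicity of 0.85 at the transition state of the exo substituted carbon at oxygen path and a synchronicity of 0.82 at the transition state of the endo substituted carbon at oxygen path.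

Now the connection at carbon, where the bonds in question are C9-C5 and O4-C2. One saddle point shows C9-C5 at 2.26 Å and O4-C2 at 1.95 Å at the transition state of the exo substituted carbon at carbon path, and the two forming bonds have made 42% of their change in bond order on average. The other shows C9-C5 at 2.29 Å and O4-C2 at 1.89 Å at the transition state of the endo substituted carbon at carbon path, and the two forming bonds have made 44% of their change in bond order on average. Beside these stand a synchronicity of 0.90 at the transition state of the exo substituted carbon at carbon path and a synchronicity of 0.85 at the transition state of the endo substituted carbon at carbon path.

How high, then, is each barrier? Unless something else is named, an energy here is an electronic energy at ωB97M-V/def2-TZVP on geometries from B3LYP-D3(BJ)/def2-SVP in the gas phase and a barrier is counted from the separated molecules. In the calculation, in rising order of the barrier in electronic energy above the separated molecules at ωB97M-V/def2-TZVP//B3LYP-D3(BJ)/def2-SVP in the gas phase: the endo substituted carbon at oxygen path, 8.1 kcal/mol, and the endo substituted carbon at carbon path, 8.6 kcal/mol, about the same; the exo substituted carbon at oxygen path, 9.9 kcal/mol; the exo substituted carbon at carbon path, 13.0 kcal/mol. The series spans a range of 4.9 kcal/mol between the lowest and the highest value of the barrier in electronic energy above the separated molecules at ωB97M-V/def2-TZVP//B3LYP-D3(BJ)/def2-SVP in the gas phase in the series.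

Consider the two endo paths. The barrier in electronic energy above the separated molecules at ωB97M-V/def2-TZVP//B3LYP-D3(BJ)/def2-SVP in the gas phase of the endo substituted carbon at carbon path and that of the endo substituted carbon at oxygen path lie 0.5 kcal/mol apart, which counts as about the same. The endo substituted carbon at oxygen path and the endo substituted carbon at carbon path lie too close to name a winner. Within the pair at oxygen, the barrier in electronic energy above the separated molecules at ωB97M-V/def2-TZVP//B3LYP-D3(BJ)/def2-SVP in the gas phase of the endo substituted carbon at oxygen path lies 1.8 kcal/mol below that of the exo substituted carbon at oxygen path. Across both differences, the barrier in electronic energy above the separated molecules at ωB97M-V/def2-TZVP//B3LYP-D3(BJ)/def2-SVP in the gas phase of the endo substituted carbon at oxygen path lies 4.9 kcal/mol below that of the exo substituted carbon at carbon path.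

Where along its path does each transition state stand? For the connection at oxygen, the transition state of the exo substituted carbon at oxygen path is early, and the transition state of the endo substituted carbon at oxygen path is early. For the connection at carbon, the transition state of the exo substituted carbon at carbon path is central, and the transition state of the endo substituted carbon at carbon path is central.

That leaves the four products. Turning to these, in rising order of the reaction energy in electronic energy between the separate, relaxed molecules of the two sides at ωB97M-V/def2-TZVP//B3LYP-D3(BJ)/def2-SVP in the gas phase: the endo substituted carbon at oxygen path, -36.7 kcal/mol; the exo substituted carbon at oxygen path, -35.2 kcal/mol; the exo substituted carbon at carbon path, -31.3 kcal/mol, and the endo substituted carbon at carbon path, -30.8 kcal/mol, about the same.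

Does the reaction energy go along with the barrier here?

Among the four paths, in three of the four pairs that differ in both, the lower barrier in electronic energy above the separated molecules at ωB97M-V/def2-TZVP//B3LYP-D3(BJ)/def2-SVP in the gas phase goes with the lower reaction energy between the separate, relaxed molecules of the two sides, in the other one with the higher; in one further pair the barrier differs though the reaction energy does not.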